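Which bonds have to be made in `CS(=O)(=O)[N:8]=[N+:7]=[N-:6].C[C:9]#[C:4]Br>>CS(=O)(=O)[n:8]1[n:7][n:6][c:4](Br)[c:9]1C`? Two bonds form, N8-C9 and N6-C4, and nothing is drawn as breaking. N8 carries the sulfonyl group, C4 the bromine and C9 the methyl group. The product is a five-membered ring of N8, N7, N6, C4 and C9, and both C9-C4 and N7-N6 remain as links of that ring. The step drawn here, read from left to right, is a 1,3-dipolar cycloaddition of an azide to an alkyne.

A sceptic asks first where the structures come from, since every number hangs on them. The saddle point and the minima on both sides were optimised at B3LYP-D3(BJ)/def2-SVP. Each other level named here is a single point on those geometries.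

Three things remain open. How high is the barrier to closing this ring? Where does the product end up relative to the separated reactants? And how much do these two numbers depend on the level chosen?

Unless something else is named, an energy here is an electronic energy at B3LYP-D3(BJ)/def2-SVP in the gas phase and a barrier is counted from the separated molecules. Start with the geometry's own level, the one that located the saddle point. The climb to that saddle point comes out as a 15.2 kcal/mol barrier at B3LYP-D3(BJ)/def2-SVP in the gas phase, in electronic energy, above the separated molecules. For the whole step, the calculation finds a -69.7 kcal/mol reaction energy at B3LYP-D3(BJ)/def2-SVP in the gas phase, in electronic energy, between the separate, relaxed molecules of the two sides.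

What has to be known now is what happens to these figures when only the basis set is changed. Keeping the functional, the next level to ask is B3LYP-D3(BJ)/def2-TZVP. A single point on the same saddle point yields an 18.7 kcal/mol barrier at B3LYP-D3(BJ)/def2-TZVP//B3LYP-D3(BJ)/def2-SVP in the gas phase, in electronic energy, above the separated molecules. The step as a whole then comes to a -61.1 kcal/mol reaction energy at B3LYP-D3(BJ)/def2-TZVP//B3LYP-D3(BJ)/def2-SVP in the gas phase, in electronic energy, between the separate, relaxed molecules of the two sides. How large is that shift for the barrier? From B3LYP-D3(BJ)/def2-SVP to B3LYP-D3(BJ)/def2-TZVP//B3LYP-D3(BJ)/def2-SVP the barrier, counted from the separated molecules, rises by 3.5 kcal/mol; both barriers are in electronic energy in the gas phase.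

One level is still untested. What does it give on these same structures? For the saddle point, the answer is an 18.9 kcal/mol barrier at PBE0-D3(BJ)/def2-TZVP//B3LYP-D3(BJ)/def2-SVP in the gas phase, in electronic energy, above the separated molecules. For the step from reactants to ring, the calculation has a -70.7 kcal/mol reaction energy at PBE0-D3(BJ)/def2-TZVP//B3LYP-D3(BJ)/def2-SVP in the gas phase, in electronic energy, between the separate, relaxed molecules of the two sides. And the shift in the barrier? From B3LYP-D3(BJ)/def2-SVP to PBE0-D3(BJ)/def2-TZVP//B3LYP-D3(BJ)/def2-SVP the barrier, counted from the separated molecules, rises by 3.7 kcal/mol; both barriers are in electronic energy in the gas phase.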